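What happens at the reacting atoms in `O=[N+]([O-])c1cccc([CH2:9][C:8]Cl)c1>>O=[N+]([O-])c1cccc(/[CH:9]=[CH:8]/Cl)c1`, and how high is the barrier of this step?

A chlorine atom sits directly on C8, and the one other neighbour of C8 is C9. C9 is a methylene carbon: it bears H9, a second hydrogen and a benzene ring, and it links that ring to C8. As drawn, from left to right, this step is a 1,2-shift of hydrogen in a singlet carbene.

In the reactant C8 has two neighbours and bears no hydrogen, while C9 has four neighbours. The benzene ring is six-membered and carries two substituents, the side chain through C9 and a nitro group. These two substituents stand meta to each other, with one ring carbon between them. In the nitro group the nitrogen has a formal positive charge and one of the two oxygens a formal negative charge, and the molecule as a whole is neutral. Reactant and product hold the same atoms.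

H9 is the atom that moves: the H9-C9 bond breaks, the H9-C8 bond forms, and C9-C8 rises to a double bond. The chlorine stays on C8, the second hydrogen and the ring stay on C9, and the nitro group takes no part in these bond changes. What is new in `O=[N+]([O-])c1cccc(/[CH:9]=[CH:8]/Cl)c1` is that double bond, which joins a carbon bearing the ring and one hydrogen to a carbon bearing chlorine and H9. As drawn, the ring and the chlorine stand on opposite sides of it.

Barriers from the reactant at its lowest located minimum, in electronic energy, in the gas phase, on geometries optimised at B3LYP-D3(BJ)/def2-SVP. From B3LYP-D3(BJ)/def2-SVP to B3LYP-D3(BJ)/def2-TZVP this step's barrier goes from 9.2 kcal/mol to 9.7 kcal/mol: by +0.5 kcal/mol. Of its class 117 steps are computed alike: for them that move has a median of +1.0 kcal/mol, and eight of ten lie between +0.3 kcal/mol and +1.8 kcal/mol: this step lies inside that span. Add the class's median to a barrier at B3LYP-D3(BJ)/def2-SVP: in eight of ten or more of these steps the sum lay within 0.8 kcal/mol of the barrier at B3LYP-D3(BJ)/def2-TZVP; on a next step of the class allow for as much. For this step the sum is 10.2 kcal/mol and the barrier at B3LYP-D3(BJ)/def2-TZVP 9.7 kcal/mol: 0.5 kcal/mol apart, within the allowance; with nothing added the two barriers lie 0.5 kcal/mol apart; this step is one of the 117 steps counted.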